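`COC(=O)C[N+:4](=[CH2:6])[O-:8].C/[CH:7]=[CH:9]/C=O`

Two bonds have to be made: C6-C9 forms and O8-C7 forms. None is broken as drawn. The partners are `COC(=O)C[N+:4](=[CH2:6])[O-:8]` and `C/[CH:7]=[CH:9]/C=O`, and the ring compound that comes out of them is `COC(=O)C[N:4]1[CH2:6][C@@H:9](C=O)[C@H:7](C)[O:8]1`.

What do the drawn structures say about the remaining bonds? C6-N4 drops to a single bond, and C9-C7 drops to a single bond as well. N4 bears a formal positive charge and O8 a formal negative one in the starting molecule; in the product both atoms are neutral. C6 is a methylene end. C9 carries the aldehyde group and C7 the methyl group, so in the product the aldehyde stands next to C6 and the methyl group next to O8.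

What shape does the saddle point have? There the reacting atoms form a ring of five atoms, and the arrangement is endo, with the enal s-trans. The saddle point and the minima on both sides were optimised at B3LYP-D3(BJ)/def2-SVP in the gas phase; every other level named below is a single point on those structures.

What must be fixed before any energy can be read? A convention: unless something else is named, an energy here is an electronic energy at B3LYP-D3(BJ)/def2-SVP in the gas phase, and a barrier is counted from the separated molecules.

How high is the barrier at the geometry's own level, and what does each of the other levels make of the same saddle point? Here with the saddle point and the minima on both sides kept as optimised at B3LYP-D3(BJ)/def2-SVP, the barrier in electronic energy above the separated molecules in the gas phase comes to 0.7 kcal/mol at B3LYP-D3(BJ)/def2-SVP, 11.0 kcal/mol at B3LYP/6-31G(d), 0.6 kcal/mol at B3LYP-D3(BJ)/6-31G(d), 7.5 kcal/mol at B3LYP-D3(BJ)/def2-TZVP and 5.5 kcal/mol at PBE0-D3(BJ)/def2-TZVP.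

And what lies on the far side of the saddle point? At the geometry's own level the calculation finds a reaction energy in electronic energy between the separate, relaxed molecules of the two sides at B3LYP-D3(BJ)/def2-SVP in the gas phase that comes to -31.3 kcal/mol. Without the dispersion term and with the other basis set there is a reaction energy in electronic energy between the separate, relaxed molecules of the two sides at B3LYP/6-31G(d)//B3LYP-D3(BJ)/def2-SVP in the gas phase that comes to -23.3 kcal/mol. The next level yields a reaction energy in electronic energy between the separate, relaxed molecules of the two sides at B3LYP-D3(BJ)/6-31G(d)//B3LYP-D3(BJ)/def2-SVP in the gas phase that comes to -32.6 kcal/mol. Then comes a reaction energy in electronic energy between the separate, relaxed molecules of the two sides at B3LYP-D3(BJ)/def2-TZVP//B3LYP-D3(BJ)/def2-SVP in the gas phase that comes to -22.0 kcal/mol. The remaining level has a reaction energy in electronic energy between the separate, relaxed molecules of the two sides at PBE0-D3(BJ)/def2-TZVP//B3LYP-D3(BJ)/def2-SVP in the gas phase that comes to -30.8 kcal/mol.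

By how much does each barrier differ from the one at the geometry's own level, and which way? Taking the levels in the same order, set against B3LYP-D3(BJ)/def2-SVP, B3LYP/6-31G(d)//B3LYP-D3(BJ)/def2-SVP raises the barrier, counted from the separated molecules, by 10.2 kcal/mol, both in electronic energy in the gas phase. Next, set against B3LYP-D3(BJ)/def2-SVP, B3LYP-D3(BJ)/6-31G(d)//B3LYP-D3(BJ)/def2-SVP moves the barrier, counted from the separated molecules, by 0.1 kcal/mol, which counts as about the same, both in electronic energy in the gas phase. For the third, set against B3LYP-D3(BJ)/def2-SVP, B3LYP-D3(BJ)/def2-TZVP//B3LYP-D3(BJ)/def2-SVP raises the barrier, counted from the separated molecules, by 6.8 kcal/mol, both in electronic energy in the gas phase. For the fourth, set against B3LYP-D3(BJ)/def2-SVP, PBE0-D3(BJ)/def2-TZVP//B3LYP-D3(BJ)/def2-SVP raises the barrier, counted from the separated molecules, by 4.8 kcal/mol, both in electronic energy in the gas phase.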